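`CC(=O)/[CH:9]=[CH:5]/[CH:4]=[CH2:2].C=C[CH:3]=[O:7]`

The ring in which the bonds change has six atoms: C2, C4, C5 and C9 of the diene, and C3 and O7 of the aldehyde. The diene is `[CH2:2]=[CH:4]/[CH:5]=[CH:9]/C(C)=O`, an open chain with a methyl ketone at one end. Read along the chain: C2 is the bare methylene end, with two hydrogens and no substituent; C4 and C5 are the two inner carbons, each with one hydrogen; C9 is the other end and carries the acetyl group. The aldehyde is acrolein, `C=C[CH:3]=[O:7]`. Its reacting pair is the carbonyl group, C3 and O7, and C3 holds a hydrogen and a vinyl group. That vinyl double bond stays outside the ring, and so does the ketone carbonyl of the acetyl group.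

The methylene end of the diene meets the aldehyde carbon, and C2-C3 forms. The acetyl-bearing end meets the aldehyde oxygen, and C9-O7 forms. In the same step, C2-C4 drops to a single bond, C5-C9 drops to a single bond, C3-O7 drops to a single bond, and C4-C5 rises to a double bond. The path taken here is the endo one, with the diene s-cis.

The product is `C=C[C@H:3]1[CH2:2][CH:4]=[CH:5][C@@H:9](C(C)=O)[O:7]1`, a six-membered ring of five carbons and one oxygen. O7 sits between C3 and C9. C3 keeps the vinyl group and C9 keeps the acetyl group, so the two substituents stand on the two ring carbons that flank the oxygen. C2 is now the ring methylene, between C3 and C4. The one ring double bond lies between C4 and C5, and C3 and C9 are both stereocentres, each with one hydrogen.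

This reaction's class has a card, which rests on 33 reactions of our own computing; each is, as drawn, a hetero-Diels-Alder reaction of a diene with a heterodienophile, and has a path that joins its two ends; all of them are computed here along the path that takes the endo approach, and pair butadiene or a 1-substituted open-chain diene with an aliphatic aldehyde. A barrier counts from the separated molecules; all energies are electronic, at ωB97M-V/def2-TZVP//B3LYP-D3(BJ)/def2-SVP in the gas phase. On the card the middle eight tenths of the barriers run from 22.6 kcal/mol to 29.4 kcal/mol, around a median of 26.2 kcal/mol. Tried on its own members, each left out in turn, the median of the others misses the calculated barrier by 2.4 kcal/mol on the mean; 55% of these estimates lie within two kcal/mol. The card's estimate for this reaction, made without it, comes to 26.1 kcal/mol. Computed for this reaction itself, the barrier is 27.7 kcal/mol. That lies inside the span of the card's middle eight tenths. The estimate missed by 1.6 kcal/mol, too low; that is smaller than the card's mean error of 2.4 kcal/mol. At the saddle point, for C2-C3 eight of ten of the card's reactions have 1.99 Å to 2.15 Å, the card estimates 2.06 Å, and the calculation gives 1.99 Å; for C9-O7 eight of ten of the card's reactions have 1.87 Å to 2.05 Å, the card estimates 1.97 Å, and the calculation gives 2.03 Å. The saddle point is central, judged by how far the bond changes have come.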